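`CC(C)(C)/[CH:8]=[N+:7](/C)[O-:6].C[CH:5]=[CH2:3]`

Same dipole in every member: `CC(C)(C)/[CH:8]=[N+:7](/C)[O-:6]`. A tert-butyl group sits on C8, a methyl group sits on N7, and C8 carries one hydrogen besides. O6 is the terminal oxygen with the formal negative charge, and N7 has the formal positive charge. The partner is always a monosubstituted alkene: C3 is a bare methylene, and C5 carries the one group that changes.

The methyl member as drawn, to keep the atom labels straight: `CC(C)(C)/[CH:8]=[N+:7](/C)[O-:6].C[CH:5]=[CH2:3]>>CC(C)(C)[C@@H:8]1[N:7](C)[O:6][CH2:3][C@@H:5]1C`. Two bonds form, C8-C5 and O6-C3. C8-N7 drops to a single bond, and so does C5-C3. The reacting atoms form a ring of five atoms at the transition state. Reading the product, the ring runs through C8, N7, O6, C3 and C5, and the group on C5 ends up on the ring atom next to the one with the tert-butyl group.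

The four partners are `[CH2:3]=[CH:5]C` for the methyl member, `[CH2:3]=[CH:5]C=O` for the formyl member, `[CH2:3]=[CH:5]C(F)(F)F` for the trifluoromethyl member and `[CH2:3]=[CH:5][N+](=O)[O-]` for the nitro member. Grouping them as drawn: in the methyl and trifluoromethyl groups, the atom on C5 is a carbon with single bonds alone, to hydrogen or to fluorine. In the formyl and nitro groups, the atom on C5 has a double bond to oxygen. That atom is a carbon in the formyl group and a formally positive nitrogen in the nitro group. So three members join C5 through carbon and one joins it through nitrogen.

From the structures one would expect the group on C5 to act through the alkene's empty orbital. The forecaster reasoned that the barrier would depend mainly on how low that orbital lay and how large its coefficient was on C3. It reasoned that a conjugating acceptor on C5 would lower the orbital and polarize it toward C3. The forecaster judged that the nitro group would be the strongest acceptor and would give the lowest barrier. The forecaster expected that the formyl group would come second as the next best acceptor and a small group. The trifluoromethyl group should come third, withdrawing inductively alone and lacking conjugation with the double bond. The forecaster expected that the methyl group would have the highest barrier as a weak donor that would raise the empty orbital.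

Now the energies. Energies are given in electronic energy at ωB97M-V/def2-TZVP//B3LYP-D3(BJ)/def2-SVP in the gas phase and a barrier is counted from the separated molecules, unless something else is named. Each member's transition state is the exo one; the endo paths are not compared here. The blind forecast that the barriers would rise in the order the nitro member, the formyl member, the trifluoromethyl member and the methyl member holds: in rising order of the barrier in electronic energy above the separated molecules at ωB97M-V/def2-TZVP//B3LYP-D3(BJ)/def2-SVP in the gas phase: the nitro member, 12.3 kcal/mol; the formyl member, 14.1 kcal/mol; the trifluoromethyl member, 19.3 kcal/mol; the methyl member, 24.3 kcal/mol. The calculation spans a range of 12.0 kcal/mol between the lowest and the highest value of the barrier in electronic energy above the separated molecules at ωB97M-V/def2-TZVP//B3LYP-D3(BJ)/def2-SVP in the gas phase in the series.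

Next, the saddle points. By bond order is meant the Wiberg bond order in the IAO basis, by charge the IAO charge, at B3LYP-D3(BJ)/def2-SVP. Starting with the methyl group, the optimised structure has C8-C5 at 2.22 Å and O6-C3 at 2.12 Å at the transition state of the methyl member. The formyl partner comes with C8-C5 at 2.35 Å and O6-C3 at 1.92 Å at the transition state of the formyl member. With the trifluoromethyl partner there is C8-C5 at 2.32 Å and O6-C3 at 2.01 Å at the transition state of the trifluoromethyl member. The nitro partner brings C8-C5 at 2.39 Å and O6-C3 at 1.89 Å at the transition state of the nitro member.

Does the C8-C5 distance go along with the barrier?

Among the four members, in every pair that differs in both, the lower barrier in electronic energy above the separated molecules at ωB97M-V/def2-TZVP//B3LYP-D3(BJ)/def2-SVP in the gas phase goes with the longer C8-C5 distance at the transition state; in one further pair the barrier differs though that distance does not.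

And the O6-C3 distance?

Among the four members, in every pair that differs in both, the lower barrier in electronic energy above the separated molecules at ωB97M-V/def2-TZVP//B3LYP-D3(BJ)/def2-SVP in the gas phase goes with the shorter O6-C3 distance at the transition state; in one further pair the barrier differs though that distance does not.

Progress of the individual bonds comes next. C8-C5 and O6-C3 are about equally far along at the transition state of the methyl member, while O6-C3 is further along than C8-C5 at the transition state of the nitro member. For position along the path, the transition state of the methyl member is early and the transition state of the trifluoromethyl member is early. Then the transition state of the formyl member is central and the transition state of the nitro member is central.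

Now the two alkene carbons at the saddle point, one atom at a time. In rising order of the charge on C5 at the transition state: the formyl member, -0.27 e, and the trifluoromethyl member, -0.27 e, about the same; the nitro member, -0.20 e; the methyl member, -0.17 e. In rising order of the charge on C3 at the transition state: the methyl member, -0.22 e; the trifluoromethyl member, -0.19 e; the formyl member, -0.16 e, and the nitro member, -0.16 e, about the same.

That leaves the energy of the whole step, from the separate molecules to the product. For the methyl partner the calculation arrives at a reaction energy of -26.8 kcal/mol in electronic energy between the separate, relaxed molecules of the two sides at ωB97M-V/def2-TZVP//B3LYP-D3(BJ)/def2-SVP in the gas phase for the methyl member. The formyl partner comes to a reaction energy of -26.5 kcal/mol in electronic energy between the separate, relaxed molecules of the two sides at ωB97M-V/def2-TZVP//B3LYP-D3(BJ)/def2-SVP in the gas phase for the formyl member. Next stands a reaction energy of -28.2 kcal/mol in electronic energy between the separate, relaxed molecules of the two sides at ωB97M-V/def2-TZVP//B3LYP-D3(BJ)/def2-SVP in the gas phase for the trifluoromethyl member. The nitro partner ends at a reaction energy of -29.2 kcal/mol in electronic energy between the separate, relaxed molecules of the two sides at ωB97M-V/def2-TZVP//B3LYP-D3(BJ)/def2-SVP in the gas phase for the nitro member.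

Does the reaction energy go along with the barrier here?

Among the four members, in three of the four pairs that differ in both, the lower barrier in electronic energy above the separated molecules at ωB97M-V/def2-TZVP//B3LYP-D3(BJ)/def2-SVP in the gas phase goes with the lower reaction energy between the separate, relaxed molecules of the two sides, in the other one with the higher; in two further pairs the barrier differs though the reaction energy does not.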